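Let us begin with the ring of atoms in which the bonds change, and write the step on the board to find it: `Fc1c(F)c(F)c([S@@:7]([CH2:8][CH:4]=[CH2:5])=[O:3])c(F)c1F>>Fc1c(F)c(F)c([S:7][O:3][CH2:5][CH:4]=[CH2:8])c(F)c1F`. Walk round the labels: S7, O3, C5, C4, C8. These are the reacting atoms, and at the saddle point they form a ring of five atoms.

Now read the two sides. On the left, S7 carries O3, the fluorinated benzene ring with its five fluorine atoms, and a three-carbon chain through C8, with the double bond at the far side of the chain, between C4 and C5. On the right, S7 still holds the benzene ring, but the chain hangs from O3 through C5, and the terminal double bond now lies between C4 and C8. So C5-O3 forms and C8-S7 breaks. C4-C8 rises to a double bond, C5-C4 drops to a single bond, and S7-O3 drops to a single bond. As drawn, from left to right, this step is a [2,3]-sigmatropic rearrangement of an allylic sulfoxide or selenoxide (the Mislow-Evans type).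

One set of structures carries everything we say today: the saddle point and the minima on both sides were optimised at B3LYP-D3(BJ)/def2-SVP in the gas phase, and every other level here is a single point on those structures. What does each of those levels do to the barrier of this saddle point? How high is the barrier at each of them? And where does the product lie from the reactant at each?

One convention for what comes next: unless something else is named, barriers are counted from the reactant at its lowest located minimum and given in electronic energy, in the gas phase, at B3LYP-D3(BJ)/def2-SVP.

We take the single points in the order their names suggest, one functional after another, and inside one functional one basis set after another. For the first single point, from B3LYP-D3(BJ)/def2-SVP to B3LYP/6-31G(d)//B3LYP-D3(BJ)/def2-SVP the barrier, counted from the reactant at its lowest located minimum, rises by 2.0 kcal/mol; both barriers are in electronic energy in the gas phase. Keeping that basis set, from B3LYP-D3(BJ)/def2-SVP to B3LYP-D3(BJ)/6-31G(d)//B3LYP-D3(BJ)/def2-SVP the barrier, counted from the reactant at its lowest located minimum, rises by 1.6 kcal/mol; both barriers are in electronic energy in the gas phase. On the same basis set with another functional, from B3LYP-D3(BJ)/def2-SVP to M06-2X/6-31G(d)//B3LYP-D3(BJ)/def2-SVP the barrier, counted from the reactant at its lowest located minimum, rises by 6.9 kcal/mol; both barriers are in electronic energy in the gas phase. With that functional and another basis set, from B3LYP-D3(BJ)/def2-SVP to M06-2X/def2-TZVP//B3LYP-D3(BJ)/def2-SVP the barrier, counted from the reactant at its lowest located minimum, rises by 11.1 kcal/mol; both barriers are in electronic energy in the gas phase. For the last of the single points, from B3LYP-D3(BJ)/def2-SVP to ωB97X-D/def2-TZVP//B3LYP-D3(BJ)/def2-SVP the barrier, counted from the reactant at its lowest located minimum, rises by 12.9 kcal/mol; both barriers are in electronic energy in the gas phase.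

Now we write the barriers themselves on the board, with the level of the structures at the head of the row. Keeping the structures of the saddle point and of the minima on both sides as B3LYP-D3(BJ)/def2-SVP gave them, the barrier in electronic energy above the reactant at its lowest located minimum in the gas phase is 11.6 kcal/mol at B3LYP-D3(BJ)/def2-SVP, 13.6 kcal/mol at B3LYP/6-31G(d), 13.2 kcal/mol at B3LYP-D3(BJ)/6-31G(d), 18.5 kcal/mol at M06-2X/6-31G(d), 22.7 kcal/mol at M06-2X/def2-TZVP and 24.5 kcal/mol at ωB97X-D/def2-TZVP.

That leaves the two ends of the step, and we keep the same order of levels. The calculation starts this row with a reaction energy of -13.8 kcal/mol at B3LYP-D3(BJ)/def2-SVP in the gas phase, in electronic energy, between the reactant and the product, each at its lowest located minimum. The first single point comes to a reaction energy of -11.9 kcal/mol at B3LYP/6-31G(d)//B3LYP-D3(BJ)/def2-SVP in the gas phase, in electronic energy, between the reactant and the product, each at its lowest located minimum. The second has a reaction energy of -11.1 kcal/mol at B3LYP-D3(BJ)/6-31G(d)//B3LYP-D3(BJ)/def2-SVP in the gas phase, in electronic energy, between the reactant and the product, each at its lowest located minimum. The third stands at a reaction energy of -15.2 kcal/mol at M06-2X/6-31G(d)//B3LYP-D3(BJ)/def2-SVP in the gas phase, in electronic energy, between the reactant and the product, each at its lowest located minimum. The fourth brings a reaction energy of -6.3 kcal/mol at M06-2X/def2-TZVP//B3LYP-D3(BJ)/def2-SVP in the gas phase, in electronic energy, between the reactant and the product, each at its lowest located minimum. The row closes with a reaction energy of -2.4 kcal/mol at ωB97X-D/def2-TZVP//B3LYP-D3(BJ)/def2-SVP in the gas phase, in electronic energy, between the reactant and the product, each at its lowest located minimum.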